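The forecaster was given the drawn structures, the list of bonds that change, the level and the medium. It was given no energy, no length and no bond order from the calculation. The step as drawn is `C[C@@H:3]([CH2:2][OH:8])[CH2:5][CH3:9]>>[CH4:9].C[CH:3]=[CH2:5].[O:8]=[CH2:2]`.

What can be read off this drawing? O8 carries H8 and is bonded to C2. C2 is joined to C3, and C3 carries a methyl group and C5. C5 carries the methyl carbon C9. One molecule becomes three: `[CH4:9]`, `[CH2:5]=[CH:3]C` and `[CH2:2]=[O:8]`. C9-H8 forms, while O8-H8, C3-C2 and C9-C5 break. C2-O8 rises to a double bond, and so does C5-C3. The reacting atoms H8, O8, C2, C3, C5 and C9 form a ring of six atoms at the transition state.

What barrier should such a step have? The forecaster pictured a retro-ene process with a saturated carbon as the hydrogen acceptor. It reasoned that C9 had no pi system to stabilize the incoming hydrogen. The forecaster argued that two strong carbon-carbon single bonds had to break with little compensating bond formation. It judged that the alkyl groups offered nothing to lower that cost. The barrier should therefore lie well above that of ordinary retro-ene steps.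

What should the transition state look like? The forecaster reasoned that the step was strongly endothermic overall. Because one molecule gives three fragments, the transition state should be late, with the products largely formed. The C3-C2 bond should be heavily stretched by then. The O8-H8 bond should be far along in transfer, with H8 well on its way toward C9.

How high is the barrier? What follows is electronic energy at ωB97M-V/def2-TZVP on geometries from B3LYP-D3(BJ)/def2-SVP in the gas phase wherever nothing else is named, with each barrier counted from the minimum at the reactant end of the path. The two ends of the path are separated by a 33.9 kcal/mol reaction energy in electronic energy between the minima at the two ends of the path at ωB97M-V/def2-TZVP//B3LYP-D3(BJ)/def2-SVP in the gas phase. The climb to the saddle point comes out as a barrier in electronic energy above the minimum at the reactant end of the path at ωB97M-V/def2-TZVP//B3LYP-D3(BJ)/def2-SVP in the gas phase that comes to 97.3 kcal/mol. The blind forecast of 82.0 kcal/mol for the barrier in electronic energy above the minimum at the reactant end of the path at ωB97M-V/def2-TZVP//B3LYP-D3(BJ)/def2-SVP in the gas phase was 15.3 kcal/mol too low.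

Where does the hydrogen stand at the saddle point? The path starts with an O8-H8 distance of 0.96 Å at the reactant end of the path and arrives at an O8-H8 distance of 1.34 Å at the transition state. The forecast of 1.30 Å for O8-H8 was 0.04 Å too short, which counts as a hit. On the carbon side, the optimised structure has a C9-H8 distance of 1.26 Å, and the path ends with a C9-H8 distance of 1.10 Å at the product end of the path.

What happens to the carbon skeleton? Its first point of cleavage to examine is the bond between the carbinol carbon and its neighbour. The path runs from a C3-C2 distance of 1.54 Å at the reactant end of the path to a C3-C2 distance of 1.79 Å at the transition state. The forecast of 2.10 Å for C3-C2 was 0.31 Å too long. The bond to the methyl carbon runs from a C9-C5 distance of 1.53 Å at the reactant end of the path to a C9-C5 distance of 2.37 Å at the transition state.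

How does charge sit on the moving atom and its new partner? The charges are IAO charges and the bond orders are of Wiberg's kind, in the IAO basis, at B3LYP-D3(BJ)/def2-SVP. The path has H8 with a charge of 0.33 e at the reactant end of the path and then H8 with a charge of 0.23 e at the transition state. The methyl carbon goes from C9 with a charge of -0.38 e at the reactant end of the path to C9 with a charge of -0.54 e at the transition state.

How far have the bonds come? The saddle point carries a bond order of 0.57 for C9-H8, a bond order of 0.32 for O8-H8 and a bond order of 0.64 for C3-C2. The two bonds gaining double-bond character show a bond order of 1.31 for C2-O8 and a bond order of 1.34 for C5-C3. O8-H8 stands at 64% of its change in bond order, and C9-H8 stands at 59% of its change in bond order. Among the carbon-carbon bonds, C3-C2 stands at 36% of its change in bond order, and C9-C5 stands at 69% of its change in bond order. Along the path the bonds change in one stage. On average the four forming and breaking bonds stand at 57% of their change in bond order at the transition state. For the place of the saddle point on the path, the blind forecast that the transition state would be late does not hold: the transition state is central.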